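Student: How close can somebody get to this ring opening from the drawn structures alone, and where does the calculation land?

Let us begin with what the forecaster could see. It had the reactant `N[c+]1[n-]cno1`, the product `N=C=NC(N)=O`, the list of bonds that change, and the level and medium of the calculation. It had no energy, no length and no bond order. With labels the step is `N[c+:8]1[n-:3][cH:7][n:4][o:2]1>>N[C:8]([N:3]=[C:7]=[NH:4])=[O:2]`.

Read the drawing with me. The reactant is a ring of five atoms: O2, C8, N3, C7 and N4. C8 carries the amino group and C7 carries H7. In the product the ring is open. N4-O2 breaks, C7-H7 breaks, and N4-H7 forms, so the hydrogen moves from the carbon to the neighbouring nitrogen. C8 ends as a carbonyl carbon bound to O2, and C7 ends as the middle atom of a chain between N3 and N4.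

Now the forecast. The forecaster reasoned that cleaving the nitrogen-oxygen bond alone would leave N4 short of electrons, and it reasoned that the shift of H7 would repair this. It thought that a hydrogen shift between neighbouring atoms should pass through a tight arrangement of three centres, and it expected such a shift to be costly. The forecaster argued that the carbon-hydrogen bond would have to give way before the new bond to nitrogen could repay the cost. In the forecaster's view the amino group would stabilise the reactant ring, which should add to the cost of leaving it. The forecaster concluded that the barrier would be a high one. It expected H7 to stand roughly midway between C7 and N4 at the transition state, with the new bond to nitrogen guessed a shade longer than the old bond to carbon. The forecaster assumed that the energy released would be limited, and it guessed a central transition state.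

Then the geometry of the saddle point. The calculation gives lengths of 1.55 Å for N4-H7 and 1.19 Å for C7-H7 and 2.46 Å for N4-O2 at the transition state. For reference, the calculation starts with C7-H7 at 1.09 Å at the reactant end of the path and N4-O2 at 1.42 Å, and it finishes with N4-H7 at 1.01 Å at the product end of the path.

How far has each bond gone? A word on the scale: the charges are IAO charges and the bond orders are of Wiberg's kind, in the IAO basis, at B3LYP-D3(BJ)/def2-SVP. By that scale N4-O2 has covered 81% of the way to its product bond order at the transition state, while C7-H7 has covered 35% of the way to its product bond order and N4-H7 has covered 26% of the way to its product bond order. As the calculation has it, on average the three forming and breaking bonds stand at 47% of their change in bond order. On the sequence, along the path N4-O2 changes before N4-H7, and along the path C7-H7 lags behind N4-O2; still, along the path the bonds change in one stage. The oxygen is worth a look as well: the calculation puts a charge of -0.21 e on O2 at the reactant end of the path and a charge of -0.47 e on O2 at the transition state.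

Now the energies, and a convention for them: unless something else is named, an energy here is an electronic energy at ωB97M-V/def2-TZVP on geometries from B3LYP-D3(BJ)/def2-SVP in the gas phase, and a barrier is counted from the minimum at the reactant end of the path. The calculation gives a barrier of 48.1 kcal/mol in electronic energy above the minimum at the reactant end of the path at ωB97M-V/def2-TZVP//B3LYP-D3(BJ)/def2-SVP in the gas phase. For the whole step it gives a reaction energy of -21.2 kcal/mol in electronic energy between the minima at the two ends of the path at ωB97M-V/def2-TZVP//B3LYP-D3(BJ)/def2-SVP in the gas phase.

That leaves the guesses, one at a time. On the height of the climb, the blind forecast of 48.0 kcal/mol for the barrier in electronic energy above the minimum at the reactant end of the path at ωB97M-V/def2-TZVP//B3LYP-D3(BJ)/def2-SVP in the gas phase came out 0.1 kcal/mol too low, which counts as a hit. On the bond that H7 leaves, the blind forecast of 1.30 Å for C7-H7 at the transition state came out 0.11 Å too long, which counts as a hit. On the bond that H7 makes, the forecast of 1.35 Å for N4-H7 came out 0.20 Å too short. On the place of the saddle point along the path, the blind forecast that the transition state would be central holds: this is a central transition state.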